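In `CO[c:9]1[cH:6][cH:5]o[cH:4]1` the methoxy group stands on C9. C9 has C4 and C6 as its ring neighbours, and the ring oxygen joins C4 to C5. C4 is therefore bonded directly to the methoxy-bearing carbon, while C6 stands between that carbon and C5. C4 and C5 each carry one hydrogen. In `Fc1cc(F)cc([CH:1]=[O:3])c1` the carbon C1 is double-bonded to O3 and bears a hydrogen and a phenyl ring with two fluorine atoms.

The two carbonyl atoms can add across C4 and C5 in two orientations. In the meta paths C4-C1 forms and C5-O3 forms. In the para paths C5-C1 forms and C4-O3 forms. As drawn, the exo meta path is `CO[c:9]1[cH:6][cH:5]o[cH:4]1.Fc1cc(F)cc([CH:1]=[O:3])c1>>CO[C:9]1=[CH:6][C@H:5]2O[C@@H:4]1[C@H:1](c1cc(F)cc(F)c1)[O:3]2`, and the exo para path is `CO[c:9]1[cH:6][cH:5]o[cH:4]1.Fc1cc(F)cc([CH:1]=[O:3])c1>>CO[C:9]1=[CH:6][C@H:5]2O[C@@H:4]1[O:3][C@@H:1]2c1cc(F)cc(F)c1`. In all of them C9-C6 rises to a double bond, while C4-C9, C6-C5 and C1-O3 drop to a single bond. Each orientation comes in an exo and an endo form, which gives four paths: exo meta, exo para, endo para and endo meta. At each transition state the reacting atoms form a ring of six atoms.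

The forecaster reasoned that the methoxyfuran would act as the diene and the carbonyl group as the dienophile. It reasoned that the methoxy group would push electron density through the ring into C4. C4 should then be the most nucleophilic end of the diene. The forecaster judged that the two fluorines would make C1 more electrophilic. The forecaster expected that the meta paths would have clearly lower barriers than the para paths, where C4 would have to bond to the oxygen. The forecaster expected that an attraction between the aryl ring and the diene would favour endo over exo in each orientation.

Unless something else is named, an energy here is an electronic energy at ωB97M-V/def2-TZVP on geometries from B3LYP-D3(BJ)/def2-SVP in the gas phase and a barrier is counted from the separated molecules. Across the four paths, the blind forecast that the barriers would rise in the order the endo meta path, the exo meta path, the endo para path and the exo para path holds as far as the calculation tells them apart: in rising order of the barrier in electronic energy above the separated molecules at ωB97M-V/def2-TZVP//B3LYP-D3(BJ)/def2-SVP in the gas phase: the endo meta path, 16.2 kcal/mol; the exo meta path, 18.2 kcal/mol; the endo para path, 22.7 kcal/mol, and the exo para path, 23.5 kcal/mol, about the same.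

The transition states can now be followed one at a time. By bond order is meant the Wiberg bond order in the IAO basis, at B3LYP-D3(BJ)/def2-SVP. The transition state is central in all four paths.

For the exo meta path, C4-C1 has made 65% of its change in bond order at the transition state of the exo meta path, and C5-O3 has made 40% of its change in bond order. On average the two forming bonds stand at 53% of their change in bond order. This path has a reaction energy on the exo meta path of -3.3 kcal/mol in electronic energy between the separate, relaxed molecules of the two sides at ωB97M-V/def2-TZVP//B3LYP-D3(BJ)/def2-SVP in the gas phase.

On the exo para path the forming bonds are C5-C1 and C4-O3: C5-C1 has made 63% of its change in bond order at the transition state of the exo para path, and C4-O3 has made 45% of its change in bond order. On average the two forming bonds stand at 54% of their change in bond order. The products of this path come to a reaction energy on the exo para path of -2.8 kcal/mol in electronic energy between the separate, relaxed molecules of the two sides at ωB97M-V/def2-TZVP//B3LYP-D3(BJ)/def2-SVP in the gas phase.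

The endo para path has the same two forming bonds: C5-C1 has made 63% of its change in bond order at the transition state of the endo para path, and C4-O3 has made 44% of its change in bond order. On average the two forming bonds stand at 54% of their change in bond order. Its balance of energy is a reaction energy on the endo para path of -3.7 kcal/mol in electronic energy between the separate, relaxed molecules of the two sides at ωB97M-V/def2-TZVP//B3LYP-D3(BJ)/def2-SVP in the gas phase.

The endo meta path returns to C4-C1 and C5-O3: C4-C1 has made 65% of its change in bond order at the transition state of the endo meta path, and C5-O3 has made 41% of its change in bond order. On average the two forming bonds stand at 53% of their change in bond order. For this path the calculation has a reaction energy on the endo meta path of -4.6 kcal/mol in electronic energy between the separate, relaxed molecules of the two sides at ωB97M-V/def2-TZVP//B3LYP-D3(BJ)/def2-SVP in the gas phase.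

Within the meta pair, the computed values show that the barrier in electronic energy above the separated molecules at ωB97M-V/def2-TZVP//B3LYP-D3(BJ)/def2-SVP in the gas phase of the endo meta path lies 2.0 kcal/mol below that of the exo meta path. On these two, the endo meta path is favoured over the exo meta path, of the paths computed. Between the two endo paths, the barrier in electronic energy above the separated molecules at ωB97M-V/def2-TZVP//B3LYP-D3(BJ)/def2-SVP in the gas phase of the endo para path lies 6.5 kcal/mol above that of the endo meta path. The series spans a range of 7.3 kcal/mol between the lowest and the highest value of the barrier in electronic energy above the separated molecules at ωB97M-V/def2-TZVP//B3LYP-D3(BJ)/def2-SVP in the gas phase in the series.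

What then sets the transition states apart? As for the balance between the two forming bonds, in rising order of the synchronicity at the transition state: the exo meta path, 0.76, and the endo meta path, 0.77, about the same; the endo para path, 0.83, and the exo para path, 0.83, about the same. Of the bonds in the meta pair, at the transition state of the exo meta path, C4-C1 is further along than C5-O3, and C4-C1 is further along than C5-O3 at the transition state of the endo meta path.

For comparison, the exo meta path shows an 18.1 kcal/mol barrier in electronic energy above the separated molecules at B3LYP-D3(BJ)/def2-SVP in the gas phase on the exo meta path, and the endo meta path shows a 15.5 kcal/mol barrier in electronic energy above the separated molecules at B3LYP-D3(BJ)/def2-SVP in the gas phase on the endo meta path. The exo para path comes to a 22.9 kcal/mol barrier in electronic energy above the separated molecules at B3LYP-D3(BJ)/def2-SVP in the gas phase on the exo para path, and the endo para path comes to a 22.0 kcal/mol barrier in electronic energy above the separated molecules at B3LYP-D3(BJ)/def2-SVP in the gas phase on the endo para path.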